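The forecaster saw the drawn structures, the bonds that change, the level and the medium; it saw no number of the calculation. The reaction as drawn is `[CH2:1]=[O+:4][O-:7].CO[C:6](C)=[CH2:9]>>CO[C@:6]1(C)[CH2:1][O:4][O:7][CH2:9]1`. As drawn, from left to right, this step is a 1,3-dipolar cycloaddition of a carbonyl oxide to an alkene. Partner A is `[CH2:1]=[O+:4][O-:7]`, which bears C1, O4 and O7, and partner B is `[CH2:9]=[C:6](C)OC`, which bears C6 and C9.

In partner A the carbon C1 is bonded to the central oxygen O4, which carries the formal positive charge, and O4 is bonded to the terminal oxygen O7, which carries the formal negative charge. In partner B the double bond joins C6 to C9. C6 bears a methoxy group and a methyl group, and C9 is a methylene end. Two new bonds form, C1-C6 and O7-C9. C1-O4 drops to a single bond and C6-C9 drops to a single bond. The product is a five-membered ring with two adjacent oxygen atoms, and one of its carbons bears both the methoxy and the methyl group.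

The forecaster mistakenly reasoned that O7 would be strongly electrophilic, though in a carbonyl oxide the terminal oxygen is the nucleophilic end and the carbon the electrophilic one. It thought that the filled pi orbital of the alkene would feed into the empty orbital of the dipole. It reasoned that the methoxy group on C6 would push electron density onto C9. C9 should then be the nucleophilic end of the alkene. The forecaster expected O7-C9 to be well advanced at the transition state, while C1-C6 would still be long and only loosely forming. The forecaster expected the strong match between the partners to keep the barrier low. The transition state should come early along the path.

The height of the climb is the next question. Barriers are counted from the separated molecules; unless something else is named they are given in electronic energy, in the gas phase, at ωB97M-V/def2-TZVP//B3LYP-D3(BJ)/def2-SVP. For the step as a whole, the computed result is a -63.0 kcal/mol reaction energy in electronic energy between the separate, relaxed molecules of the two sides at ωB97M-V/def2-TZVP//B3LYP-D3(BJ)/def2-SVP in the gas phase. For the barrier itself, on the geometries optimised at B3LYP-D3(BJ)/def2-SVP, the saddle point's and those of the minima on both sides, the barrier in electronic energy above the separated molecules in the gas phase comes to 5.1 kcal/mol at B3LYP/6-31G(d), 2.2 kcal/mol at PBE0-D3(BJ)/def2-TZVP, 2.6 kcal/mol at ωB97X-D/def2-SVP and 4.0 kcal/mol at ωB97M-V/def2-TZVP. The blind forecast of 3.0 kcal/mol for the barrier in electronic energy above the separated molecules at ωB97M-V/def2-TZVP//B3LYP-D3(BJ)/def2-SVP in the gas phase came out 1.0 kcal/mol too low, which counts as a hit.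

The frontier orbitals of the two partners come next: the gap from the HOMO of partner A to the LUMO of partner B at B3LYP-D3(BJ)/def2-SVP, 7.7 eV, is larger than the gap from the HOMO of partner B to the LUMO of partner A at B3LYP-D3(BJ)/def2-SVP, 3.6 eV. Distortion of the partners is a separate question. The electronic distortion energy of partner B at B3LYP-D3(BJ)/def2-SVP in the gas phase, 5.4 kcal/mol, is smaller than that of partner A, 7.3 kcal/mol. Against these distortion energies stands an electronic interaction energy of -13.0 kcal/mol between the two distorted partners at the transition state at B3LYP-D3(BJ)/def2-SVP in the gas phase.

The geometry of the saddle point turns to the two new bonds, one at a time. The optimised structure has C1-C6 measuring 2.29 Å at the transition state; the forecast of 2.55 Å for C1-C6 came out 0.26 Å too long. At the other end of the forming ring the same structure has O7-C9 measuring 2.27 Å. The forecast of 2.05 Å for O7-C9 came out 0.22 Å too short. For comparison, the path ends with C1-C6 measuring 1.56 Å at the product end of the path and O7-C9 measuring 1.41 Å.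

Electron flow between the partners can be followed along the path. The charges are IAO charges and the bond orders are of Wiberg's kind, in the IAO basis, at B3LYP-D3(BJ)/def2-SVP. In the calculation, partner B has given up 0.12 e of charge at the transition state, and partner A has taken up 0.12 e of charge at the transition state. At the methylene end of the alkene the computed charges are -0.41 e on C9 at the reactant end of the path against -0.27 e on C9 at the transition state. At the terminal oxygen of the dipole the corresponding pair is -0.44 e on O7 at the reactant end of the path against -0.39 e on O7 at the transition state.

How far have the bonds come at the saddle point? The two forming bonds stand at a C1-C6 bond order of 0.28 and an O7-C9 bond order of 0.26. The two bonds drawn double in the reactants stand at a C1-O4 bond order of 1.36 and a C6-C9 bond order of 1.53. Put as progress, C1-C6 has made 28% of its change in bond order, and O7-C9 has made 26% of its change in bond order. The two forming bonds have made 27% of their change in bond order on average. At the transition state, C1-C6 and O7-C9 are about equally far along. Along the path the bonds change in one stage. The blind forecast that the transition state would be early holds: the saddle point is early.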